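Let us put the step on the board: `c1(cc(/C(c2ccc(c(OC[CH:8]=[CH2:5])[c:9]2)OC)=C2/O[C@@H]([C@@H]3OC(C)(OC3)C)[C@H]3OC(O[C@H]32)(C)C)cc(c1OC)OC)OC>>C1Oc2c(ccc([c:9]2[C@@H:8]1[CH2:5])/C(c1cc(OC)c(OC)c(c1)OC)=C1/[C@H]2[C@@H]([C@@H](O1)[C@@H]1OC(OC1)(C)C)OC(C)(O2)C)OC`. We look at C9 and its neighbours. C9 is a ring carbon with an open valence, and it stands between two substituted ring carbons: one carries the oxygen of the allyl ether, the other carries an alkene carbon that also bears the trimethoxyphenyl ring. A methoxy group sits on the ring carbon next to the ether carbon. On the allyl side, C8 is the inner alkene carbon, with one hydrogen and a bond to the methylene group beside the ether oxygen, and C5 is the terminal methylene carbon. As drawn, the step is a five-membered ring closure by an aryl radical onto an allyl group. As drawn, C8-C9 forms and C5-C8 becomes a single bond; in the product, C5 carries the open valence.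

For the alkene, the optimised structure has C5-C8 measuring 1.32 Å at the path's start. How far apart are C8 and C9 at the saddle point, and what has become of C5-C8 there? We find C8-C9 at 2.30 Å at the saddle point, and beside it a C5-C8 distance of 1.35 Å at the saddle. The closed ring carries C8-C9 measuring 1.52 Å at the path's end, and beside it a C5-C8 distance of 1.48 Å at the end of the path.

Now we need energies: the scale is gas-phase free energy (low modes after Grimme, 1 atm and 298 K), from the path's first minimum. A neural network potential named OrbMol v2 yielded both geometries and energies. How high is the barrier to this closure? The computation shows a barrier that comes to 4.0 kcal/mol. And where does the step stop? We write down a reaction energy that comes to -30.8 kcal/mol from the first minimum to the last. One initial conformer stands behind the barrier. The potential stands in for ωB97M-V with def2-TZVPD.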